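`C[C@@:9]1(c2cccc(Cl)c2)[CH2:7][C:6](=O)[O:2]1`

Two bonds of the ring have to break: C7-C6 and C9-O2. That is what the drawn structures demand when `C[C@@:9]1(c2cccc(Cl)c2)[CH2:7][C:6](=O)[O:2]1` falls apart into `C=C(C)c1cccc(Cl)c1` and `O=C=O`.

What is the ring made of? O2, C6, C7 and C9 form a four-membered ring in the starting molecule. C9 carries a methyl group and the chlorophenyl group, C7 is a methylene carbon, and C6 bears the carbonyl oxygen outside the ring.

What becomes of the other two ring bonds? C7-C9 rises to a double bond and ends as the alkene of the styrene fragment. O2-C6 rises to a double bond as well and ends in carbon dioxide. No bond forms between atoms that were apart, and everything happens in the same step.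

Where do the geometries come from? The saddle point and the minima on both sides were optimised at B3LYP-D3(BJ)/def2-SVP in the gas phase; every other level is a single point on those geometries. As for the bookkeeping of the energies, barriers are counted from the reactant at its lowest located minimum; unless something else is named they are given in electronic energy, in the gas phase, at B3LYP-D3(BJ)/def2-SVP.

How far does the height of this step depend on the level that evaluates it? Two other levels are at hand, and each is taken against the geometry's own.

What does the change of basis set and the loss of the dispersion term do? For this saddle point, going from B3LYP-D3(BJ)/def2-SVP to B3LYP/6-31G(d)//B3LYP-D3(BJ)/def2-SVP, in electronic energy in the gas phase, moves the barrier, counted from the reactant at its lowest located minimum, by 0.5 kcal/mol, which counts as about the same.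

What does the other level do? Here going from B3LYP-D3(BJ)/def2-SVP to ωB97M-V/def2-TZVP//B3LYP-D3(BJ)/def2-SVP, in electronic energy in the gas phase, raises the barrier, counted from the reactant at its lowest located minimum, by 6.6 kcal/mol.

How high, then, is the step at each of the three levels? In the computed energies, the barrier in electronic energy above the reactant at its lowest located minimum in the gas phase, always with the saddle point and the minima on both sides as optimised at B3LYP-D3(BJ)/def2-SVP, comes to 31.5 kcal/mol at B3LYP-D3(BJ)/def2-SVP, 32.1 kcal/mol at B3LYP/6-31G(d) and 38.2 kcal/mol at ωB97M-V/def2-TZVP.

What does the fragmentation return once alkene and carbon dioxide are apart? The geometry's own level yields a reaction energy of -8.6 kcal/mol in electronic energy between the separate, relaxed molecules of the two sides at B3LYP-D3(BJ)/def2-SVP in the gas phase. Next comes a reaction energy of -11.0 kcal/mol in electronic energy between the separate, relaxed molecules of the two sides at B3LYP/6-31G(d)//B3LYP-D3(BJ)/def2-SVP in the gas phase. The remaining single point has a reaction energy of -7.1 kcal/mol in electronic energy between the separate, relaxed molecules of the two sides at ωB97M-V/def2-TZVP//B3LYP-D3(BJ)/def2-SVP in the gas phase.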